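Bonds to make in `FC(F)(F)[C:5]#[N+:9][O-:7].C1COC([C:1]#[N:8])O1>>FC(F)(F)[c:5]1[n:9][o:7][c:1](C2OCCO2)[n:8]1`: C5-N8 and O7-C1. Nothing has to break outright. C5-N9 and N8-C1 are drawn as triple bonds, and both end up inside the new five-membered ring. In that ring, N9 links C5 to O7, and N8 links C5 to C1. The ring with two oxygens on C1 rides along unchanged. Good, that is the frame.

Now the one change. In this reaction C5 carries a trifluoromethyl group. In its counterpart C5 carries a methyl group: `C[C:5]#[N+:9][O-:7]` takes the place of `[O-:7][N+:9]#[C:5]C(F)(F)F`, and `[N:8]#[C:1]C1OCCO1` stays as it is. In each of the two starting molecules with the group on C5, O7 bears the formal negative charge and N9 the formal positive charge. The varied group sits directly on an atom that gains a bond: C5 takes up N8. O7 is reached from C5 through N9.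

I have three questions. What does the swap do to the barrier? What happens at C5-N8, the bond on the changed atom? What happens at O7-C1, away from the group?

Barrier comes first, and the convention comes with it: unless something else is named, an energy here is an electronic energy at ωB97M-V/def2-TZVP on geometries from B3LYP-D3(BJ)/def2-SVP in the gas phase and a barrier is counted from the separated molecules. For this pair, going from the trifluoromethyl member to the methyl member lowers the barrier in electronic energy above the separated molecules at ωB97M-V/def2-TZVP//B3LYP-D3(BJ)/def2-SVP in the gas phase by 1.1 kcal/mol, from 12.8 kcal/mol to 11.7 kcal/mol. Second look at the barriers: the barrier in electronic energy above the separated molecules at B3LYP-D3(BJ)/def2-SVP in the gas phase for the trifluoromethyl member, 9.9 kcal/mol, and that for the methyl member, 9.2 kcal/mol, are about the same.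

That settles the energies. On to each transition state, and I fix my terms: by bond order is meant the Wiberg bond order in the IAO basis, by charge the IAO charge, at B3LYP-D3(BJ)/def2-SVP. Where on the path does it sit? The transition state is early in both members.

I start at the changed atom. How long is C5-N8? C5-N8 at the transition state of the methyl member, 2.08 Å, is longer than that bond at the transition state of the trifluoromethyl member, 2.00 Å. Then the bond away from the group. How long is O7-C1? O7-C1 at the transition state of the methyl member, 2.14 Å, is shorter than that bond at the transition state of the trifluoromethyl member, 2.33 Å. How evenly do the two bonds run in the methyl member? At the transition state of the methyl member, C5-N8 and O7-C1 are about equally far along.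

Charges now, beginning on the atom with the group. The charge on C5 at the transition state of the trifluoromethyl member, 0.04 e, is more negative than that at the transition state of the methyl member, 0.13 e. I move to N8, the partner of C5: the charge on N8 at the transition state of the trifluoromethyl member, -0.22 e, is more positive than that at the transition state of the methyl member, -0.28 e. Then O7 and C1, the ends of the other new bond: the charge on O7 at the transition state of the trifluoromethyl member, -0.33 e, is more positive than that at the transition state of the methyl member, -0.36 e, and the charge on C1 at the transition state of the trifluoromethyl member, 0.12 e, and that at the transition state of the methyl member, 0.12 e, are about the same.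

Where does the step end? The reaction energy in electronic energy between the separate, relaxed molecules of the two sides at ωB97M-V/def2-TZVP//B3LYP-D3(BJ)/def2-SVP in the gas phase for the methyl member, -61.7 kcal/mol, is higher than that for the trifluoromethyl member, -65.2 kcal/mol.

One question remains, back at the changed atom. Does the C5-N8 distance at the transition state go along with the barrier here?

In this pair the lower barrier in electronic energy above the separated molecules at ωB97M-V/def2-TZVP//B3LYP-D3(BJ)/def2-SVP in the gas phase goes with the longer C5-N8 distance at the transition state.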